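What could the forecaster see? It had the two structures, the bonds that change, the level, the medium and the question put to it. It had no number of the calculation, neither an energy nor a length.

On the page the step reads `C[C:5]#[C:1]C.c1ccc2c(c1)O[B:6]([Cl:4])O2>>C/[C:5](=[C:1](\C)[Cl:4])[B:6]1Oc2ccccc2O1`. As drawn, from left to right, this step is a haloboration of an alkyne, boron and the halogen adding to one side over four centres. Partner A is `C[C:5]#[C:1]C`, which bears C1 and C5, and partner B is `[Cl:4][B:6]1Oc2ccccc2O1`, which bears Cl4 and B6. Partner A is a chain of four carbon atoms with the triple bond in the middle, and C1 and C5 each bear a methyl group. Partner B has B6 bound to Cl4 and to two oxygen atoms, and those oxygen atoms join a benzene ring. In the drawn product, B6 stands on C5, Cl4 stands on C1, and a double bond joins these two carbon atoms. So C5-B6 forms, C1-Cl4 forms and B6-Cl4 breaks.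

How high should the barrier be? The forecaster reasoned that the lone pairs of the two oxygen atoms would feed into the empty orbital of boron. It reasoned that boron would then be a much weaker electrophile than in a bare boron trihalide. The forecaster thought that the bond from boron to chlorine would be strong and, mistakenly, that it would be unpolarised, when it is in fact polarised towards chlorine. The forecaster argued that the two methyl groups would donate modestly. It expected them to offer no strong stabilisation of positive charge at C1. The forecaster assumed that the complex of the two partners would be weakly bound. It concluded that nearly the entire cost of bending the alkyne, polarising the triple bond and stretching the boron-chlorine bond would be paid at the transition state. From this cost the forecaster inferred one figure for the barrier.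

What should the transition state look like? The forecaster argued that the strong boron-chlorine bond would resist rupture. It expected B6-Cl4 to be stretched beyond its resting length. It expected C5-B6 to be still longer than in the product. The forecaster guessed a length for each of these two bonds. It judged that both bonds would stand between their reactant and product values. The forecaster concluded that the transition state would be central.

With the calculation the energies come in, and a word on them: unless something else is named, an energy here is a free energy (low modes after Grimme, 1 M) at B3LYP-D3(BJ)/def2-TZVP on geometries from B3LYP-D3(BJ)/def2-SVP in the gas phase, and a barrier is counted from the complex of the two partners. What do the two partners offer each other across the frontier? Partner A brings the HOMO of partner A at -6.8 eV at B3LYP-D3(BJ)/def2-SVP, and partner B brings the LUMO of partner B at -0.7 eV at B3LYP-D3(BJ)/def2-SVP. The gap from the HOMO of partner A to the LUMO of partner B at B3LYP-D3(BJ)/def2-SVP, 6.0 eV, is smaller than the gap from the HOMO of partner B to the LUMO of partner A at B3LYP-D3(BJ)/def2-SVP, 8.3 eV.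

What does it cost to bring the two partners into the shape of the transition state? The electronic distortion energy of partner A at B3LYP-D3(BJ)/def2-SVP in the gas phase, 22.8 kcal/mol, is smaller than that of partner B, 37.3 kcal/mol. The 22.8 kcal/mol of electronic energy to distort partner A, the 37.3 kcal/mol of electronic energy to distort partner B and the electronic interaction energy of -39.3 kcal/mol between them add up to the barrier of 20.8 kcal/mol in electronic energy above the separated molecules at B3LYP-D3(BJ)/def2-SVP in the gas phase.

How high is the climb in free energy? The calculation arrives at a barrier of 32.0 kcal/mol in free energy (low modes after Grimme, 1 M) above the complex of the two partners at B3LYP-D3(BJ)/def2-TZVP//B3LYP-D3(BJ)/def2-SVP in the gas phase. The blind forecast of 32.0 kcal/mol for the barrier in free energy (low modes after Grimme, 1 M) above the complex of the two partners at B3LYP-D3(BJ)/def2-TZVP//B3LYP-D3(BJ)/def2-SVP in the gas phase came out exactly right, which counts as a hit. Over the step as a whole there is a reaction energy in free energy (low modes after Grimme, 1 M) between the minima at the two ends of the path at B3LYP-D3(BJ)/def2-TZVP//B3LYP-D3(BJ)/def2-SVP in the gas phase that comes to -4.3 kcal/mol.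

Now the geometry, bond by bond. The new bond to boron ends as C5-B6 at 1.55 Å at the product end of the path. The saddle point has C5-B6 at 1.67 Å at the transition state. The forecast of 1.80 Å for C5-B6 came out 0.13 Å too long, which counts as a hit. The bond that breaks sets out from B6-Cl4 at 1.75 Å at the reactant end of the path. The saddle point has B6-Cl4 at 1.99 Å at the transition state. The forecast of 2.15 Å for B6-Cl4 came out 0.16 Å too long. The remaining bond shows C1-Cl4 at 2.42 Å and then C1-Cl4 at 1.76 Å at the product end of the path.

Which atoms carry the motion across the saddle point? The optimised structure has a single imaginary frequency of 277i cm-1. C1-Cl4 makes up 69% of the stretching of the three forming and breaking bonds in the imaginary mode, while B6-Cl4 makes up 18% of the stretching of the three forming and breaking bonds in the imaginary mode, and C5-B6 makes up 12% of the stretching of the three forming and breaking bonds in the imaginary mode.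

There remains the look of the transition state, and for that a measure is needed: by bond order is meant the Wiberg bond order in the IAO basis, at B3LYP-D3(BJ)/def2-SVP. Along the path the bonds change in one stage, and along the path B6-Cl4 and C1-Cl4 change together. The saddle point carries a bond order of 0.69 for C5-B6 at the transition state, a bond order of 0.71 for B6-Cl4 and a bond order of 0.30 for C1-Cl4. Between the two alkyne carbon atoms there is a bond order of 2.06 for C5-C1. C5-B6 stands at 68% of its change in bond order, B6-Cl4 stands at 41% of its change in bond order and C1-Cl4 stands at 30% of its change in bond order. At the transition state, C5-B6 is further along than C1-Cl4, and C5-B6 is further along than B6-Cl4 at the transition state. The three forming and breaking bonds have made 46% of their change in bond order on average at the transition state. The blind forecast that the transition state would be central holds: this is a central transition state.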